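`COC(=O)[C:6]1=[C:5](c2cccc(Cl)c2)[O:8][C:7](=[O:2])[C:4]1=[O:3]`

The bonds to name are O8-C7 and C7-C4, in this reaction: `COC(=O)[C:6]1=[C:5](c2cccc(Cl)c2)[O:8][C:7](=[O:2])[C:4]1=[O:3]>>COC(=O)[C:6]([C:5](c1cccc(Cl)c1)=[O:8])=[C:4]=[O:3].[C-:7]#[O+:2]`. The step drawn here, read from left to right, is a loss of carbon monoxide from a furan-2,3-dione to an alpha-oxoketene.

The reactant has one central ring of five atoms: C4, C5, C6, C7 and O8. O8 is the ring oxygen, and it links C5 to C7. C7 carries O2 as a lactone carbonyl, its neighbour C4 carries O3 as a ketone carbonyl, and C5 and C6 share the one carbon-carbon double bond of the ring. C6 bears a methyl ester group, and C5 bears a meta-chlorophenyl group. The drawing has two bonds breaking and none forming between atoms that were apart. O8-C7 breaks, and C7-C4 breaks. C7 and O2 make up the small product, drawn with a triple bond between them, a formal negative charge on C7 and a formal positive charge on O2. The other product is an open chain holding all the remaining atoms. In that chain, O8-C5 rises to a double bond, and O8 is now a ketone oxygen on C5. C6-C5 drops to a single bond. C4-C6 rises to a double bond. C4 now has just two neighbours, C6 and O3, and a double bond joins it to each. C6 is joined to three carbons: C4, C5 and the carbonyl carbon of the ester.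

As its zero a barrier has the reactant at its lowest located minimum; nothing was optimised in a solvent model: the gas-phase geometries are kept, and the energy in such a model is computed on them as they are; the level is B3LYP-D3(BJ)/def2-SVP throughout, and the kind of energy is electronic. The barrier of this step is 30.5 kcal/mol in the gas phase, 31.4 kcal/mol in a conductor-like polarizable continuum model of toluene: a change of +0.9 kcal/mol. In the class as counted, 368 steps, eight of ten shifts lie from +0.9 kcal/mol to +2.0 kcal/mol, around a median of +1.7 kcal/mol; this step, itself counted, lies at the lower edge of that span. Where a further step of this class comes in, the estimate of the barrier in the conductor-like model of toluene is the value in the gas phase plus 1.7 kcal/mol, in most cases within 0.8 kcal/mol (so far does the span reach from its median); no error of a continuum model is in that margin, only the spread of the shift. This step's barrier by the rule is 30.5 kcal/mol plus 1.7 kcal/mol, which is 32.2 kcal/mol; computed in the conductor-like model of toluene, the barrier is 31.4 kcal/mol; the gap, 0.8 kcal/mol, lies inside the margin; had nothing been added, 0.9 kcal/mol would lie between the two.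

How often such an estimate holds was counted on some computed cases of the class; for further cases it may hold less often.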